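`[Pd:2](<-[P:1](c1c(cccc1)-c1ccccc1)(C(C)(C)C)C(C)(C)C)([Br:4])[C@@H:5]([CH2:6]c1cc2c(C(N(c3cccnc3)CC2)=O)cc1F)C(OC)=O`

Take the organic partner first. It is bound to Pd2 through C5, a stereocentre that also carries a methyl ester and a bond to C6. C6 holds two hydrogens, H6 among them, and an aryl ring. That ring bears a fluorine beside C6 and is fused to a lactam ring, whose nitrogen carries a pyridyl group. Here is the whole step: `[Pd:2](<-[P:1](c1c(cccc1)-c1ccccc1)(C(C)(C)C)C(C)(C)C)([Br:4])[C@@H:5]([CH2:6]c1cc2c(C(N(c3cccnc3)CC2)=O)cc1F)C(OC)=O>>[PdH:2]<-1(<-[CH:6](=[CH:5]1C(=O)OC)c1c(F)cc2c(CCN(C2=O)c2cnccc2)c1)([Br:4])<-[P:1](c1c(cccc1)-c1ccccc1)(C(C)(C)C)C(C)(C)C`. What happens here is the loss of a beta hydrogen from a palladium alkyl to the metal. What sits on the metal? The ligands of Pd2 at the start include a biphenylyl di-tert-butylphosphine and bromide. Behind energies and coordinates stands OrbMol v2, a neural network potential. Which atoms move? In the drawing Pd2-H6 forms while C6-H6 breaks; C6 joins Pd2 as part of the bound alkene. The link C5-C6 is a single bond in the first drawing and a double bond in the second, and both carbons keep their substituents. The lactam and the pyridyl group stay untouched throughout.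

Now for what the drawing leaves open. Does the metal touch H6 before anything moves? At the start H6 and C6 are held by Pd2 in an agostic contact that is not drawn. How do the ligands lie around the metal? At the start C5 stands across Pd2 from P1, at the end the former H6 from Br4, and no rearranged form was examined. And how does the alkene come out? At the end the two groups on the bound alkene stand on opposite sides of the double bond.

Walk through the three points now, following H6 first. C6-H6 is 1.22 Å before the step and 1.65 Å in the transition state. Pd2-H6 is 1.55 Å at the saddle point and 1.53 Å after the step. Turn next to the carbons of the organic partner. Before the step Pd2-C6 is 2.29 Å, at the transition state 2.24 Å. Pd2-C5 measures 2.14 Å at the saddle, against 2.04 Å before the step and 2.28 Å after the step. C5-C6 is 1.41 Å in the transition state, against 1.48 Å before the step and 1.37 Å after the step. Finish with the remaining ligands, P1 and Br4. Before the step Pd2-P1 is 2.38 Å, at the transition state 2.32 Å, after the step 2.27 Å. Before the step Pd2-Br4 is 2.45 Å, at the transition state 2.50 Å, after the step 2.54 Å.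

Then come the energies. OrbMol v2 was fitted to ωB97M-V/def2-TZVPD; a small network taught at this level on like steps corrected its electronic energies. Read the figures with that in mind. Counting starts at the starting minimum, in gas-phase electronic energy, except where stated. Reaching the saddle point takes an activation barrier of 1.8 kcal/mol in electronic energy. One initial conformer lies behind the barrier. The same climb costs an activation barrier of 1.2 kcal/mol in free energy (298 K, one atmosphere, low modes treated after Grimme). Thermal terms were taken from the potential without the correction. Where does the step end? The step ends 1.9 kcal/mol below its start in electronic energy. In free energy at 298 K the end lies at -1.9 kcal/mol against the start. How far can you trust the barrier? One barrier of the step, forward or back, is near the error of the method. And what about the travelling hydrogen? Zero-point energy is not part of the electronic energies, while a hydrogen moves in this step.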